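Which quantity changes along with the barrier when one group on the diene is varied across six members of a single ring-forming reaction?

The bromo member, drawn with labels on its reacting atoms, stands at the start: `Br/[CH:9]=[CH:1]/[CH:7]=[CH2:8].Fc1cccc(C[CH:2]=[O:5])c1>>Fc1cccc(C[C@@H:2]2[CH2:8][CH:7]=[CH:1][C@H:9](Br)[O:5]2)c1`. Its diene is `Br/[CH:9]=[CH:1]/[CH:7]=[CH2:8]`, and the partner, the same in every member, is `Fc1cccc(C[CH:2]=[O:5])c1`. Two new bonds form. C8-C2 joins the methylene end of the diene to the carbonyl carbon, and C9-O5 joins the opposite end of the diene to the carbonyl oxygen. The reacting atoms form a ring of six atoms at the transition state. C2-O5 drops to a single bond, C1-C9 and C8-C7 drop to single bonds, and C7-C1 rises to a double bond, which stays in the new ring.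

What differs sits at one place. The other five dienes are `[CH2:8]=[CH:7][CH:1]=[CH2:9]`, `[CH2:8]=[CH:7]/[CH:1]=[CH:9]/Cl`, `[CH2:8]=[CH:7]/[CH:1]=[CH:9]/C`, `[CH2:8]=[CH:7]/[CH:1]=[CH:9]/F` and `[CH2:8]=[CH:7]/[CH:1]=[CH:9]/C(F)(F)F`, for the hydrogen, chloro, methyl, fluoro and trifluoromethyl members. The varied group stands directly on C9, one of the two atoms of the forming C9-O5 bond, at the opposite end of the diene from C8. In the product it stays on C9, next to the ring oxygen. C8, C2 and O5 carry the same groups throughout. The drawn structures give three groupings: the bromo, chloro and fluoro members put a halogen atom on C9, the methyl and trifluoromethyl members put a carbon atom there, and the hydrogen member leaves C9 a methylene end like C8.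

How high is the barrier for each member? For every energy from here on, unless the sentence names something else, read every energy as electronic energy at ωB97M-V/def2-TZVP on geometries from B3LYP-D3(BJ)/def2-SVP in the gas phase and every barrier as measured from the separated molecules. The bromo member goes beside the hydrogen member: the barrier in electronic energy above the separated molecules at ωB97M-V/def2-TZVP//B3LYP-D3(BJ)/def2-SVP in the gas phase for the hydrogen member, 24.2 kcal/mol, is higher than that for the bromo member, 22.8 kcal/mol. Next stand the chloro and methyl members: the barrier in electronic energy above the separated molecules at ωB97M-V/def2-TZVP//B3LYP-D3(BJ)/def2-SVP in the gas phase for the methyl member, 20.4 kcal/mol, is lower than that for the chloro member, 22.5 kcal/mol. The remaining pair is the fluoro and trifluoromethyl members: the barrier in electronic energy above the separated molecules at ωB97M-V/def2-TZVP//B3LYP-D3(BJ)/def2-SVP in the gas phase for the fluoro member, 20.5 kcal/mol, is lower than that for the trifluoromethyl member, 25.2 kcal/mol. Across the six members the calculation finds a range of 4.8 kcal/mol between the lowest and the highest value of the barrier in electronic energy above the separated molecules at ωB97M-V/def2-TZVP//B3LYP-D3(BJ)/def2-SVP in the gas phase in the series.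

With these barriers in view, the search for a companion quantity takes one candidate at a time. The first candidate is the energy of the whole reaction. In rising order of the reaction energy in electronic energy between the separate, relaxed molecules of the two sides at ωB97M-V/def2-TZVP//B3LYP-D3(BJ)/def2-SVP in the gas phase: the fluoro member, -35.5 kcal/mol; the bromo member, -31.9 kcal/mol, and the chloro member, -31.4 kcal/mol, about the same; the methyl member, -30.0 kcal/mol; the trifluoromethyl member, -28.9 kcal/mol, and the hydrogen member, -28.5 kcal/mol, about the same. Does the reaction energy go along with the barrier here?

Among the six members, in ten of the twelve pairs that differ in both, the lower barrier in electronic energy above the separated molecules at ωB97M-V/def2-TZVP//B3LYP-D3(BJ)/def2-SVP in the gas phase goes with the lower reaction energy between the separate, relaxed molecules of the two sides, in the other two with the higher.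

Next comes the C9-O5 distance at the transition state, the new bond at the carbon that bears the varied group. In rising order of the length of C9-O5 at the transition state: the fluoro member, 2.03 Å, and the trifluoromethyl member, 2.04 Å, and the hydrogen member, 2.06 Å, about the same; the methyl member, 2.14 Å, and the bromo member, 2.15 Å, and the chloro member, 2.15 Å, about the same. Does that distance go along with the barrier?

Among the six members, in six of the eight pairs that differ in both, the lower barrier in electronic energy above the separated molecules at ωB97M-V/def2-TZVP//B3LYP-D3(BJ)/def2-SVP in the gas phase goes with the longer C9-O5 distance at the transition state, in the other two with the shorter; in four further pairs the barrier differs though that distance does not.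

For the rest of this answer, bond orders are Wiberg bond orders in the IAO basis and charges are IAO charges, at B3LYP-D3(BJ)/def2-SVP. Which of the two new bonds has come further? C8-C2 is further along than C9-O5 at the transition state of the bromo member, and C8-C2 is further along than C9-O5 at the transition state of the chloro member. At the transition state of the methyl member, C8-C2 is further along than C9-O5. For the remaining three members, the calculation gives each bond its share of the change. C8-C2 has made 49% of its change in bond order at the transition state of the hydrogen member, and C9-O5 has made 35% of its change in bond order. C8-C2 has made 47% of its change in bond order at the transition state of the fluoro member, and C9-O5 has made 31% of its change in bond order. C8-C2 has made 50% of its change in bond order at the transition state of the trifluoromethyl member, and C9-O5 has made 35% of its change in bond order.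

Where on the path does each transition state lie? The transition state of the bromo member is early, the transition state of the chloro member is early and the transition state of the fluoro member is early. The transition state of the hydrogen member is central, the transition state of the methyl member is central and the transition state of the trifluoromethyl member is central.

The varied group stands on C9. What charge does that atom carry at the transition state? The halogen-free start of the list is left aside here, and the members come in their drawn order: the optimised structures have a charge of -0.08 e on C9 at the transition state of the bromo member, a charge of -0.13 e on C9 at the transition state of the hydrogen member and a charge of -0.03 e on C9 at the transition state of the chloro member. The other three members carry a charge of 0.03 e on C9 at the transition state of the methyl member, a charge of 0.29 e on C9 at the transition state of the fluoro member and a charge of -0.05 e on C9 at the transition state of the trifluoromethyl member. Does that charge go along with the barrier?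

Among the six members, in ten of the eleven pairs that differ in both, the lower barrier in electronic energy above the separated molecules at ωB97M-V/def2-TZVP//B3LYP-D3(BJ)/def2-SVP in the gas phase goes with the more positive charge on C9 at the transition state, in the other one with the more negative; in one further pair the barrier differs though that charge does not.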